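`FC(F)(F)[C:8]#[N+:6][S-:2].N#CC[N:4]=[CH2:1]>>N#CC[N:4]1[C:8](C(F)(F)F)=[N:6][S:2][CH2:1]1`

`FC(F)(F)[C:8]#[N+:6][S-:2].FC(F)(F)[N:4]=[CH2:1]>>FC(F)(F)[C:8]1=[N:6][S:2][CH2:1][N:4]1C(F)(F)F`

The two reactions shown share their class: either one, taken from left to right as drawn, is a 1,3-dipolar cycloaddition of a nitrile sulfide to an imine.

Same in both: the left-hand side holds the nitrile sulfide, with a trifluoromethyl group on C8, C8 triple-bonded to N6, a formal plus charge on N6 and a formal minus charge on S2. Its partner in each case is an imine whose methylene end C1 is double-bonded to N4. On the right-hand side of each reaction stands one neutral molecule, a five-membered ring of C1, S2, N6, C8 and N4. Note for later: the bond changes are identical in the cyanomethyl member and the trifluoromethyl member. Two bonds form, C8-N4 and S2-C1, and these close the ring. No bond is gone outright. C8-N6 is triple on the left and double on the right, N4-C1 drops to a single bond, and the formal charges on N6 and S2 are gone. The one thing changed is the group on N4. The cyanomethyl member has a cyanomethyl group there, its methylene carbon bonded to N4 and bearing the cyano group; the trifluoromethyl member has a trifluoromethyl group there, its carbon bonded to N4. Either group sits directly on N4, an atom whose bonds change, in the imine and in the ring.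

The structures of reactants and products were optimised once, at B3LYP-D3(BJ)/def2-SVP, and both levels use them; a reaction energy is, for both members, the difference between the separate, relaxed molecules of the two sides, left-hand side subtracted from right-hand side; the reaction energies compared are electronic ones, for the gas phase; two reaction energies within 1.0 kcal/mol of each other are too close to call; otherwise the more negative one is named as the lower.

The cyanomethyl member's reaction energy at B3LYP/def2-SVP amounts to -43.5 kcal/mol, the trifluoromethyl member's to -38.9 kcal/mol: a difference of 4.6 kcal/mol, and the cyanomethyl member lies lower.

Taken at B3LYP-D3(BJ)/def2-SVP, the reaction energy is -51.3 kcal/mol in the cyanomethyl member's case and -46.0 kcal/mol in the trifluoromethyl member's; the cyanomethyl member's reaction energy is the lower of the two, by 5.3 kcal/mol.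

Subtracting the cyanomethyl member's reaction energy from the trifluoromethyl member's gives the energy of a formal exchange: the trifluoromethyl member's reaction forwards, the cyanomethyl member's backwards.

From B3LYP/def2-SVP to B3LYP-D3(BJ)/def2-SVP, -7.8 kcal/mol is the shift of the cyanomethyl member's reaction energy and -7.1 kcal/mol that of the trifluoromethyl member's; the difference was +4.6 kcal/mol and becomes +5.3 kcal/mol: a change of 0.7 kcal/mol.

In this class, where 67 pairs of 56 reactions are counted, this change of level shifts a reaction energy by 9.8 kcal/mol and the difference within a pair by 1.6 kcal/mol, median sizes; in eight pairs out of ten the difference changes by at most 2.1 kcal/mol; a lower member is named at B3LYP/def2-SVP in 47 pairs; at B3LYP-D3(BJ)/def2-SVP that member stays lower in 39, gives way in 1, and the call is too close in 7; this pair was itself counted.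

Looking ahead to the next pair of this class, take the difference at B3LYP-D3(BJ)/def2-SVP to be its value at B3LYP/def2-SVP: within 2.1 kcal/mol of that value eight times out of ten; of the 47 ranked pairs the ranking survives in 39; for a single reaction energy the median shift is 9.8 kcal/mol, two times the difference's 1.6 kcal/mol or more; the accuracy of either level is not what these counts test.

Carried over unchanged, this pair's difference would be off by 0.7 kcal/mol, within the 2.1 kcal/mol allowed; and the cyanomethyl member keeps the lower reaction energy from B3LYP/def2-SVP to B3LYP-D3(BJ)/def2-SVP.

How often such an estimate holds was counted on some computed cases of the class; for further cases it may hold less often.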